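`CC(C)/[CH:5]=[S+:3]/[O-:8].O=C[CH:2]=[CH2:7]>>CC(C)[C@@H:5]1[S:3][O:8][C@H:2](C=O)[CH2:7]1`

`CC(C)/[CH:5]=[S+:3]/[O-:8].FC(F)(F)C(F)(F)[CH:2]=[CH2:7]>>CC(C)[C@H:5]1[S:3][O:8][C@@H:2](C(F)(F)C(F)(F)F)[CH2:7]1`

The two reactions drawn here belong to one class: read from left to right, each is a 1,3-dipolar cycloaddition of a sulfine (a thiocarbonyl oxide) to an alkene.

In the formyl member and the pentafluoroethyl member alike, the dipole is the same sulfine, `CC(C)/[CH:5]=[S+:3]/[O-:8]`: a three-atom unit in which C5 is double-bonded to S3, S3 carries the formal positive charge and O8, singly bonded to S3, carries the formal negative charge. C5 also bears one hydrogen and an isopropyl group. The other partner in each case is an alkene with the double bond C7-C2, in which C7 is the unsubstituted methylene end: `O=C[CH:2]=[CH2:7]` in the formyl member, `FC(F)(F)C(F)(F)[CH:2]=[CH2:7]` in the pentafluoroethyl member. The same bonds change in both reactions. Two bonds form: C5-C7 joins the carbon end of the sulfine to the methylene end of the alkene, and O8-C2 joins the oxygen end of the sulfine to the substituted alkene carbon. C5-S3 drops to a single bond, C7-C2 drops to a single bond, and the formal charges on S3 and O8 disappear. The one group that is changed is the substituent on C2: a formyl group in the formyl member, a pentafluoroethyl group in the pentafluoroethyl member. It stands directly on C2, an atom of the new O8-C2 bond, and is itself no part of the new ring. Each product, `CC(C)[C@H:5]1[CH2:7][C@@H:2](C=O)[O:8][S:3]1` and `CC(C)[C@@H:5]1[CH2:7][C@H:2](C(F)(F)C(F)(F)F)[O:8][S:3]1`, is a saturated five-membered ring of C5, S3, O8, C2 and C7, carrying the isopropyl group on C5 and the varied group on C2.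

The geometries come from B3LYP-D3(BJ)/def2-SVP for both levels; gaps of 1.0 kcal/mol or less are left uncalled; every barrier below is an electronic energy in the gas phase; for either member a barrier is the height above the separated molecules. Each member's transition state is the endo one; the exo paths are not compared here.

At M06-2X/def2-TZVP the barrier is 18.6 kcal/mol for the formyl member and 20.6 kcal/mol for the pentafluoroethyl member; the gap is 2.0 kcal/mol, and the lower barrier is the formyl member's.

The barriers at ωB97M-V/def2-TZVP are 19.0 kcal/mol for the formyl member and 20.7 kcal/mol for the pentafluoroethyl member; the gap is 1.7 kcal/mol, and the lower barrier is the formyl member's.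

Set against M06-2X/def2-TZVP, ωB97M-V/def2-TZVP moves the formyl member's barrier by +0.4 kcal/mol and the pentafluoroethyl member's by +0.1 kcal/mol: the gap (the pentafluoroethyl member's barrier less the formyl member's) goes from +2.0 kcal/mol to +1.7 kcal/mol and so moves by 0.3 kcal/mol.

Taking the counted pairs of the class together, 481 pairs of 378 reactions, 0.3 kcal/mol is the median size of a barrier's move and 0.2 kcal/mol that of a gap's; eight of ten gaps move by 0.4 kcal/mol or less; where the gap is called at M06-2X/def2-TZVP, in 337 pairs, the order holds at ωB97M-V/def2-TZVP in 320, turns in none and is too close to call in 17; this pair is one of those counted.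

As for a further pair of this class, the gap at ωB97M-V/def2-TZVP is estimated as the gap at M06-2X/def2-TZVP, plus or minus 0.4 kcal/mol in eight cases of ten; a barrier by itself moves by 0.3 kcal/mol in the median, more than a gap (0.2 kcal/mol) but less than twice as far; none of these numbers says how accurate either level is.

This pair's gap moves by 0.3 kcal/mol, within the 0.4 kcal/mol that eight of ten keep; the formyl member has the lower barrier at M06-2X/def2-TZVP and at ωB97M-V/def2-TZVP alike: the order holds.

How often such an estimate holds was counted on some computed cases of the class; for further cases it may hold less often.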